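Let us start with what the forecaster had on the board: the structures, the bonds that change, the level, the medium and the question asked. It had no energy, no length and no bond order from the calculation. We put up the same drawing: `COC(=O)[C:1](/[CH:9]=[N:6]/C(F)F)=[N+:7]=[N-:5]>>COC(=O)[c:1]1[cH:9][n:6](C(F)F)[n:5][n:7]1`.

The step drawn here, read from left to right, is a ring closure of an alpha-diazoimine to a 1,2,3-triazole.

Let us walk along the chain as drawn. C1 carries the ester group and is doubly bonded to N7, and N7 is bonded to the terminal N5. C1 is also joined to C9, and C9 is doubly bonded to N6, which carries the difluoromethyl group. N5 and N6 are the two ends of this chain, so joining them closes a ring. N6-N5 forms, and no bond breaks as drawn. The product carries a five-membered ring.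

Now the forecaster's reasoning. The forecaster expected the closure itself to be intrinsically easy. The forecaster reasoned that the ester group would stabilise the diazo carbon and nudge the barrier upward. It reasoned that the difluoromethyl group would pull electron density from the attacking nitrogen and nudge the barrier upward again. The forecaster concluded that the barrier should be that of an easy closure made slightly harder by these two groups. For the geometry, the forecaster argued that a strongly exergonic step should pass through a transition state resembling the reactant. The new bond should still be long at that point, and the chain should only be starting to bend into the ring. The forecaster concluded that the transition state would be early.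

Now we turn to the calculation, and before any energy we fix our terms: what follows is electronic energy with zero-point energy at ωB97M-V/def2-TZVP on geometries from B3LYP-D3(BJ)/def2-SVP in the gas phase wherever nothing else is named, with each barrier counted from the reactant at its lowest located minimum. How high is the climb? For this ring closure the calculation gives a barrier in electronic energy with zero-point energy above the reactant at its lowest located minimum at ωB97M-V/def2-TZVP//B3LYP-D3(BJ)/def2-SVP in the gas phase that comes to 11.7 kcal/mol. The blind forecast of 12.0 kcal/mol for the barrier in electronic energy with zero-point energy above the reactant at its lowest located minimum at ωB97M-V/def2-TZVP//B3LYP-D3(BJ)/def2-SVP in the gas phase lies 0.3 kcal/mol over the calculated value and counts as a hit. Across the whole step we then have a -12.4 kcal/mol reaction energy in electronic energy with zero-point energy between the separate, relaxed molecules of the two sides at ωB97M-V/def2-TZVP//B3LYP-D3(BJ)/def2-SVP in the gas phase.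

Next, the geometry of the new bond. The finished ring has an N6-N5 distance of 1.36 Å at the product end of the path. Back at the saddle point, which carries a single imaginary frequency of 158i cm-1, the optimised structure has an N6-N5 distance of 2.08 Å at the transition state. The forecast of 2.05 Å for N6-N5 is 0.03 Å shorter than the calculated value and counts as a hit.

A word on our scale: by bond order is meant the Wiberg bond order in the IAO basis, by charge the IAO charge, at B3LYP-D3(BJ)/def2-SVP. Take the two atoms that meet. The reactant has -0.34 e on N6 at the reactant end of the path and -0.01 e on N5. At the saddle point we find -0.27 e on N6 at the transition state and 0.00 e on N5.

What about the bonds around the ring? The new bond appears as N6-N5 with a bond order of 0.41, and N6-N5 has made 32% of its change in bond order. The rest of the chain shows C9-C1 with a bond order of 1.23, N6-C9 with a bond order of 1.64 and N7-N5 with a bond order of 2.21. As for the look of the saddle point, the blind forecast that the transition state would be early holds: the transition state is early.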